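`CC(C)C[C:3]1=[CH:6][C@@H:8](C)[C:5](=[O:4])[CH2:7]1`

Study notes, one ring and one step. Groups first. The ketone is a five-membered ring. C5 is the carbonyl carbon and carries O4. Its two ring neighbours are C7, a bare methylene, and C8, which carries a methyl group and a hydrogen. C3 and C6 are the two ends of the ring double bond. C3 carries an isobutyl group and is bonded to C7, while C6 carries one hydrogen and is bonded to C8. The methyl group sits directly on a reacting atom, and the isobutyl group sits one atom along from C7.

The step as drawn: `CC(C)C[C:3]1=[CH:6][C@@H:8](C)[C:5](=[O:4])[CH2:7]1>>CC(C)C[C:3](/[CH:6]=[CH:8]\C)=[CH2:7].[C-:5]#[O+:4]`. As drawn, from left to right, this step is a cheletropic loss of carbon monoxide from a cyclic ketone to a diene.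

Now read the two sides against each other. C8-C5 and C7-C5 break, and C5 leaves with O4 as carbon monoxide. The four remaining ring carbons make up the diene chain, in the sequence C7, C3, C6, C8. C8-C6 rises to a double bond, C3-C7 rises to a double bond, C5-O4 rises to a triple bond, and C6-C3 drops to a single bond. The isobutyl group stays on C3 and the methyl group stays on C8. C7 ends up as a methylene end of the diene.

Next, what one would expect from these structures alone. The forecaster reasoned that electrons would shift around the ring in a cycle, with the leaving carbon using its lone pair, though in fact that carbon has none in the ketone and only gains one as it leaves. In the forecaster's view the ketone would offer nothing that invites a stepwise diradical path. The forecaster concluded that the step would run in one stage, through one transition state and no intermediate.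

The forecaster judged the barrier from one thought: two strong carbon-carbon bonds would have to be largely broken before the new conjugation and free carbon monoxide paid anything back. The transition state should then be central, with both bonds stretched and the new double bonds only partly formed.

The two breaking bonds were not expected to be equal. The forecaster reasoned that C8 would bear electron deficiency or radical character better than the unsubstituted C7. C8-C5 was expected to lengthen first, with C7-C5 coming second.

On to the path now. Unless something else is named, an energy here is an electronic energy at B3LYP-D3(BJ)/def2-SVP in the gas phase, and a barrier is counted from the minimum at the reactant end of the path. Bond orders are Wiberg bond orders in the IAO basis.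

The atom to watch is the one that leaves. Take C5 and its two ring bonds on the climb: 50% into the stretch of the path in which the bonds change, the electronic energy at B3LYP-D3(BJ)/def2-SVP in the gas phase stands at 55.7 kcal/mol above the minimum at the reactant end of the path; C8-C5 is 2.06 Å long (bond order 0.45), C7-C5 is 2.15 Å long (0.43). C7-C5 is the longer bond here, which goes against the guess that C8-C5 would lengthen first.

Where does the saddle point lie? The transition state comes at 54% of the stretch of the path in which the bonds change. As to its position, the blind forecast that the transition state would be central holds: judged by how far the bond changes have come, the transition state is central.

How high is the saddle point? The climb comes out as a barrier of 55.9 kcal/mol in electronic energy above the minimum at the reactant end of the path at B3LYP-D3(BJ)/def2-SVP in the gas phase. Alongside it stands a barrier of 59.0 kcal/mol in electronic energy above the minimum at the reactant end of the path at ωB97M-V/def2-TZVP//B3LYP-D3(BJ)/def2-SVP in the gas phase. The blind forecast of 48.0 kcal/mol for the barrier in electronic energy above the minimum at the reactant end of the path at B3LYP-D3(BJ)/def2-SVP in the gas phase came out 7.9 kcal/mol too low.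

And the shape of the path? The blind forecast that the path would run in one stage holds: the path runs in one stage.

Do the two breaking bonds change together or one after the other? Their midpoints are the thing to look at: C8-C5 is half changed at 49% of the stretch of the path in which the bonds change, and C7-C5 is half changed at 46% of that stretch. The blind forecast that C8-C5 would change before C7-C5 along the path has the numbers leaning against it: they put C7-C5 ahead, though not by enough on every measure for a firm call.

Now the other side of the saddle point, with the same two bonds in view: 98% into the stretch of the path in which the bonds change, the electronic energy at B3LYP-D3(BJ)/def2-SVP in the gas phase stands at 40.0 kcal/mol above the minimum at the reactant end of the path; C8-C5 is 2.61 Å long (bond order 0.06), C7-C5 is 2.65 Å long (0.06). At 98% of that stretch the path is not yet at its end: the energy there lies 12.5 kcal/mol above the minimum at the product end of the path. The step comes with a reaction energy of 27.5 kcal/mol in electronic energy between the minima at the two ends of the path at B3LYP-D3(BJ)/def2-SVP in the gas phase.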